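Groups first, as drawn in `CO[C@:2]12[CH:7]=[CH:9][C@H:11]([O:3][C:4]1=O)[C:8](c1cccs1)=[CH:6]2>>CO[c:2]1[cH:7][cH:9][cH:11][c:8](-c2cccs2)[cH:6]1.O=[C:4]=[O:3]`: C2 carries a methoxy group, C11 carries a hydrogen, and C8, bonded to C11, carries a thiophene ring through the ring carbon next to sulfur. The step drawn here, read from left to right, is a retro-Diels-Alder loss of carbon dioxide from the bicyclic adduct of a 2-pyrone and an alkyne.

The left side is one molecule, `CO[C@:2]12[CH:7]=[CH:9][C@H:11]([O:3][C:4]1=O)[C:8](c1cccs1)=[CH:6]2`, a bicyclic lactone with C2 and C11 as its bridgeheads. Three bridges of two atoms each run between them: C7 and C9 joined by a double bond, C6 and C8 joined by a double bond, and the lactone link of C4 and O3, with C4 bonded to C2, O3 bonded to C11, and a carbonyl oxygen on C4. C6, C7 and C9 each carry one hydrogen. C2 has four bonds to heavy atoms: the methoxy oxygen, C4, C6 and C7.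

The right side is two separate molecules. `CO[c:2]1[cH:7][cH:9][cH:11][c:8](-c2cccs2)[cH:6]1` is a benzene ring made of C2, C7, C9, C11, C8 and C6, carrying the methoxy group and the thiophene ring, with C6 between the two ring carbons that bear them. `O=[C:4]=[O:3]` is carbon dioxide, built from C4, O3 and the carbonyl oxygen.

Two bonds break, C2-C4 and C11-O3, and no pair of atoms apart on the left is bonded on the right. O3-C4 rises to a double bond. C2-C7, C2-C6, C9-C11 and C11-C8, single on the left, gain double-bond character in the benzene ring. C7-C9 and C6-C8, double on the left, are benzene ring bonds on the right.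

All energies are electronic energies in the gas phase; one set of geometries, optimised at B3LYP-D3(BJ)/def2-SVP, serves both levels; a reaction energy is the difference between the separate, relaxed molecules of the two sides. The reaction energy of this step is -51.9 kcal/mol at B3LYP-D3(BJ)/def2-SVP, -47.7 kcal/mol at ωB97M-V/def2-TZVP; the shift is +4.2 kcal/mol. For this class (367 counted steps), the median shift is +3.6 kcal/mol and eight of ten fall between +3.0 kcal/mol and +4.4 kcal/mol; this step, one of those counted, lies inside that span. Given a further step of the class, the reaction energy at ωB97M-V/def2-TZVP is estimated as the one at B3LYP-D3(BJ)/def2-SVP plus 3.6 kcal/mol, usually to within 0.8 kcal/mol, that span's farthest reach from its median; the margin tells how well the one level can stand in for the other in this class, not how accurate either is. On this step: -51.9 kcal/mol plus 3.6 kcal/mol gives -48.3 kcal/mol; the value computed at ωB97M-V/def2-TZVP is -47.7 kcal/mol, 0.6 kcal/mol away, inside the margin.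

How often such an estimate holds was counted on some computed cases of the class; for further cases it may hold less often.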